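`c1ccc([CH:6]=[N+:2]=[N-:5])cc1.COC(=O)[C:8]#[C:7]C(F)(F)F`

Student: When a paper quotes a barrier for this cycloaddition, how far does the number depend on the level that stands behind it?

Tutor: Begin with the ring of atoms in which the bonds change. At the saddle point the reacting atoms C6, N2, N5, C8 and C7 form a ring of five atoms. Three of them come from `c1ccc([CH:6]=[N+:2]=[N-:5])cc1`, where C6 carries the phenyl group and a hydrogen, N2 bears the formal positive charge and N5 the formal negative one. The other two come from `COC(=O)[C:8]#[C:7]C(F)(F)F`, where C8 carries the ester group and C7 the trifluoromethyl group. Written out, the step is `c1ccc([CH:6]=[N+:2]=[N-:5])cc1.COC(=O)[C:8]#[C:7]C(F)(F)F>>COC(=O)[C:8]1=[C:7](C(F)(F)F)[C@H:6](c2ccccc2)[N:2]=[N:5]1`.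

Now read the changes off the drawings. C6-C7 forms and N5-C8 forms, and these two new bonds close the heterocycle of the product `COC(=O)[C:8]1=[C:7](C(F)(F)F)[C@H:6](c2ccccc2)[N:2]=[N:5]1`. C6-N2 drops to a single bond. C7-C8, a triple bond in the alkyne, is a double bond in the product. The formal charges on the two nitrogen atoms are gone once the ring is closed.

The saddle point and the minima on both sides were optimised at B3LYP-D3(BJ)/def2-SVP; each of the other levels is a single point on those geometries. Two questions are open. How high is the barrier at each level? And how much does each of the other levels differ from the geometry's own?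

A word on conventions comes ahead of any energy: unless something else is named, an energy here is an electronic energy at B3LYP-D3(BJ)/def2-SVP in the gas phase, and a barrier is counted from the separated molecules.

For the geometry's own level the calculation finds a barrier of 1.7 kcal/mol in electronic energy above the separated molecules at B3LYP-D3(BJ)/def2-SVP in the gas phase. On those geometries, the second level in the row yields a barrier of 9.0 kcal/mol in electronic energy above the separated molecules at B3LYP/6-31G(d)//B3LYP-D3(BJ)/def2-SVP in the gas phase. The third level in the row has a barrier of 3.9 kcal/mol in electronic energy above the separated molecules at M06-2X/6-311+G(d,p)//B3LYP-D3(BJ)/def2-SVP in the gas phase. For the fourth, the computed value is a barrier of 3.9 kcal/mol in electronic energy above the separated molecules at PBE0-D3(BJ)/def2-TZVP//B3LYP-D3(BJ)/def2-SVP in the gas phase.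

The reaction energies get a paragraph of their own, in the same order. The geometry's own level has a reaction energy of -53.9 kcal/mol in electronic energy between the separate, relaxed molecules of the two sides at B3LYP-D3(BJ)/def2-SVP in the gas phase. Next comes a reaction energy of -48.1 kcal/mol in electronic energy between the separate, relaxed molecules of the two sides at B3LYP/6-31G(d)//B3LYP-D3(BJ)/def2-SVP in the gas phase. Then the ring closure shows a reaction energy of -56.2 kcal/mol in electronic energy between the separate, relaxed molecules of the two sides at M06-2X/6-311+G(d,p)//B3LYP-D3(BJ)/def2-SVP in the gas phase. The row ends with a reaction energy of -57.4 kcal/mol in electronic energy between the separate, relaxed molecules of the two sides at PBE0-D3(BJ)/def2-TZVP//B3LYP-D3(BJ)/def2-SVP in the gas phase.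

That leaves your question proper, the shifts of the barrier against the geometry's own level. Set against B3LYP-D3(BJ)/def2-SVP, B3LYP/6-31G(d)//B3LYP-D3(BJ)/def2-SVP raises the barrier, counted from the separated molecules, by 7.3 kcal/mol, both in electronic energy in the gas phase. Set against B3LYP-D3(BJ)/def2-SVP, M06-2X/6-311+G(d,p)//B3LYP-D3(BJ)/def2-SVP raises the barrier, counted from the separated molecules, by 2.1 kcal/mol, both in electronic energy in the gas phase. Set against B3LYP-D3(BJ)/def2-SVP, PBE0-D3(BJ)/def2-TZVP//B3LYP-D3(BJ)/def2-SVP raises the barrier, counted from the separated molecules, by 2.2 kcal/mol, both in electronic energy in the gas phase.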